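`CC(=O)/[CH:2]=[N+:7](\C)[CH2-:5].CO[CH:8]=[CH2:6]`

An acetyl group sits on C2 and a methoxy group on C8 in the reaction as drawn, `CC(=O)/[CH:2]=[N+:7](\C)[CH2-:5].CO[CH:8]=[CH2:6]>>CO[C@H:8]1[CH2:5][N:7](C)[C@H:2](C(C)=O)[CH2:6]1`. As drawn, from left to right, this step is a 1,3-dipolar cycloaddition of an azomethine ylide to an alkene. The ylide `[CH2-:5]/[N+:7](C)=[CH:2]/C(C)=O` has the three-atom chain C2, N7, C5: C2 carries the acetyl group and one hydrogen and is double-bonded to N7, N7 carries a methyl group and the formal positive charge, and C5 is a methylene end with the formal negative charge. The alkene `[CH2:6]=[CH:8]OC` is methyl vinyl ether: C8 carries the methoxy group and one hydrogen, and C6 is a methylene end. The product `CO[C@@H:8]1[CH2:6][C@@H:2](C(C)=O)[N:7](C)[CH2:5]1` is a neutral molecule with a saturated five-membered ring that contains one nitrogen. Two bonds are new on the product side: C2-C6 forms between the carbon bearing the acetyl group and the methylene end of the alkene, and C5-C8 forms between the methylene end of the ylide and the carbon bearing the methoxy group. C6-C8 drops to a single bond. The carbon-nitrogen double bond of the ylide is gone, and N7, an amine nitrogen in the product, has no formal charge. The acetyl and methoxy groups stand on ring atoms with C6 between them, and C2 and C8 are stereocentres in the product as drawn. Reaction energies are differences between the separate, relaxed molecules of the two sides; electronic energies in the gas phase are used throughout; the geometries come from B3LYP-D3(BJ)/def2-SVP and stay the same at both levels. From B3LYP-D3(BJ)/def2-SVP to ωB97M-V/def2-TZVP this step's reaction energy goes from -48.0 kcal/mol to -55.5 kcal/mol, a shift of -7.5 kcal/mol. In this class, with 449 steps counted, the shift has its median at -6.9 kcal/mol; -8.5 kcal/mol to -5.0 kcal/mol holds eight of ten; among those counted, this step lies inside that span. For a further step in this class, the estimate of the reaction energy at ωB97M-V/def2-TZVP is the value at B3LYP-D3(BJ)/def2-SVP less 6.9 kcal/mol; the margin is 1.9 kcal/mol (how far the span above reaches from its median); that margin is on the change of level alone. For this step the rule yields -48.0 kcal/mol less 6.9 kcal/mol, that is -54.9 kcal/mol, against -55.5 kcal/mol at ωB97M-V/def2-TZVP, 0.6 kcal/mol away, inside the margin.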